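Which bonds have to be made here, and which broken? Put the step on the board: `COC(=O)[C:1]([C:4](C)=[CH2:8])=[CH2:7].FC[CH:5]=[O:9]>>COC(=O)[C:1]1=[C:4](C)[CH2:8][C@@H:5](CF)[O:9][CH2:7]1`. Two new bonds appear: C8-C5 forms and C7-O9 forms. Is anything lost outright? Look at the right-hand side and you find every heavy atom of the left-hand side still in place, with no bond cut. The drawing asks for changes of order instead. C5-O9 drops to a single bond. C8-C4 drops to a single bond, C1-C7 drops to a single bond, and C4-C1 rises to a double bond. The step drawn here, read from left to right, is a hetero-Diels-Alder reaction of a diene with a heterodienophile.

What do you have in the product? Follow the atoms round: C1, C4, C8, C5, O9, C7 and back to C1, a six-membered ring. C1 keeps the ester group, C4 keeps its methyl group, and C5 keeps the fluoromethyl group. At the saddle point the reacting atoms form a ring of six atoms, and the shape is exo.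

Where does that saddle point come from? It and the minima on both sides were optimised at B3LYP-D3(BJ)/def2-SVP in the gas phase, and every other level here is a single point on those geometries. Two questions are open now. How high is the barrier at each level? How far does the number shift when you change the level? Unless something else is named, an energy here is an electronic energy at B3LYP-D3(BJ)/def2-SVP in the gas phase and a barrier is counted from the separated molecules.

Take the shifts ahead of the barriers themselves. For the first single-point level, going from B3LYP-D3(BJ)/def2-SVP to M06-2X/6-311+G(d,p)//B3LYP-D3(BJ)/def2-SVP, in electronic energy in the gas phase, raises the barrier, counted from the separated molecules, by 5.2 kcal/mol. For the second, going from B3LYP-D3(BJ)/def2-SVP to PBE0-D3(BJ)/def2-TZVP//B3LYP-D3(BJ)/def2-SVP, in electronic energy in the gas phase, raises the barrier, counted from the separated molecules, by 1.6 kcal/mol. So where does the barrier stand at each level? The barrier in electronic energy above the separated molecules in the gas phase, always with the saddle point and the minima on both sides as optimised at B3LYP-D3(BJ)/def2-SVP, comes to 12.7 kcal/mol at B3LYP-D3(BJ)/def2-SVP, 17.9 kcal/mol at M06-2X/6-311+G(d,p) and 14.3 kcal/mol at PBE0-D3(BJ)/def2-TZVP.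

Now turn to the two ends of the path, the separate molecules on the left and the ring on the right. The step carries a -35.8 kcal/mol reaction energy between the separate, relaxed molecules of the two sides, in electronic energy at B3LYP-D3(BJ)/def2-SVP in the gas phase. Next comes a -36.0 kcal/mol reaction energy between the separate, relaxed molecules of the two sides, in electronic energy at M06-2X/6-311+G(d,p)//B3LYP-D3(BJ)/def2-SVP in the gas phase. Beside these stands a -38.1 kcal/mol reaction energy between the separate, relaxed molecules of the two sides, in electronic energy at PBE0-D3(BJ)/def2-TZVP//B3LYP-D3(BJ)/def2-SVP in the gas phase.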